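What do the drawn structures alone tell? The reactant is `[H]/[N:9]=[C:7](\C)[N:2](N)[C:8](=C)C`. C7 carries a methyl group and sits between two nitrogens, the imine nitrogen N9 with its hydrogen and the nitrogen N2. N2 bears an amino group and the carbon C8. C8 belongs to an isopropenyl unit, with a methyl group and a methylene end of its own. The product is `C=[C:8](C)[NH:9]/[C:7](C)=[N:2]/N`. Here C8 stands on N9, and the double bond from C7 now runs to N2. The bond C8-N9 forms and the bond N2-C8 breaks. N2-C7 rises to a double bond, and C7-N9 drops to a single bond. At the transition state the reacting atoms C8, N2, C7 and N9 form a ring of four atoms.

What would one expect from this, with no number at hand? The forecaster reasoned that the four atoms must come close while C8 keeps its own double bond. It reasoned that this, with some loss of conjugation across the two nitrogens, should make the shift costly. The forecaster thought that the amino group makes N2 a better leaving nitrogen and that the lone pair on N9 makes N9 a good nucleophile toward C8. On these grounds the change at the new bond was expected to come before that at the old one. The forecaster judged that the two ends should lie close in stability, so the transition state should sit midway. With no plateau in view, the forecaster expected a path in one stage.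

Before any of this can be tested, two conventions have to be fixed. First, energies are given in electronic energy at B3LYP-D3(BJ)/def2-SVP in the gas phase, unless something else is named, and a barrier is counted from the minimum at the reactant end of the path. Second, bond orders are Wiberg bond orders in the IAO basis.

Where do the atoms stand at the reactant end of the stretch, and what has been paid there? In the calculation, 1% into the stretch of the path in which the bonds change, the electronic energy at B3LYP-D3(BJ)/def2-SVP in the gas phase stands at 20.0 kcal/mol above the minimum at the reactant end of the path; C8-N9 is 2.23 Å long (bond order 0.06), N2-C8 is 1.53 Å long (0.91).

How high is the top? The path crosses a 53.8 kcal/mol barrier in electronic energy above the minimum at the reactant end of the path at B3LYP-D3(BJ)/def2-SVP in the gas phase. A sceptic asks for a second opinion on the same geometry, and this yields a 55.1 kcal/mol barrier in electronic energy above the minimum at the reactant end of the path at ωB97M-V/def2-TZVP//B3LYP-D3(BJ)/def2-SVP in the gas phase. On the height, the blind forecast of 39.0 kcal/mol for the barrier in electronic energy above the minimum at the reactant end of the path at B3LYP-D3(BJ)/def2-SVP in the gas phase came out 14.8 kcal/mol too low.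

Where along the way does that top lie? The blind forecast that the transition state would be central holds: judged by how far the bond changes have come, the transition state is central.

Which of the two bonds to C8 moves ahead of the other? The forecast that C8-N9 would change before N2-C8 along the path stays open: the calculation does not settle it.

Does the path pause anywhere between its ends? As for its shape, the forecast that the path would run in one stage holds: along the path the bonds change in one stage.

What remains to look at is the product end: the distance from C8 to each nitrogen, and the energy still standing there. At that end, 99% into the stretch of the path in which the bonds change, the electronic energy at B3LYP-D3(BJ)/def2-SVP in the gas phase stands at 8.8 kcal/mol above the minimum at the reactant end of the path; C8-N9 is 1.44 Å long (bond order 1.02), N2-C8 is 2.34 Å long (0.03).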